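I start with what the forecaster could see: the structures, the bonds that change, the level and the medium. It saw no number of the calculation. It saw no energy, no length, no bond order and no charge. I read the same drawing now, and I read it slowly.

Here is the step: `CC/[N:8]=[CH:1]/[CH:9]=[CH:5]\[CH3:4]>>CC[NH:8]/[CH:1]=[CH:9]\[CH:5]=[CH2:4]`.

The step drawn here, read from left to right, is a [1,5] sigmatropic shift of hydrogen from a methyl group, cis to the imine carbon and facing the lone pair of nitrogen, to the nitrogen of a 1-azadiene, giving a dienamine.

I walk along the chain. N8 carries the ethyl group and is joined to C1 by a double bond. C1 is joined to C9 by a single bond. C9 is joined to C5 by a double bond. C5 is joined to C4 by a single bond, and C4 carries H4. That gives me the bookkeeping. The H4-C4 bond breaks. The H4-N8 bond forms. C4-C5 rises to a double bond, and so does C9-C1. C5-C9 drops to a single bond, and so does C1-N8. The ethyl group carries no bond that changes. I commit to that reading.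

Now the forecaster's reasoning. The forecaster thought that sharing a hydrogen between two carbons would be costly. It reasoned that nitrogen at the receiving end should help somewhat. It argued that the lone pair and the electronegativity of nitrogen would make it a good hydrogen acceptor. It thought that the new bond to hydrogen would be short and strong. It concluded that the barrier should stand below the all-carbon case.

Then the geometry at the top of the climb. The forecaster expected both partial bonds to be well stretched. It reasoned that the forming bond to nitrogen should be somewhat shorter than the breaking bond to carbon, because a nitrogen-hydrogen bond would by nature be shorter. It expected the step to be mildly uphill. It judged that the hydrogen would be shared almost evenly. It concluded that the transition state should be central.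

That is the whole forecast. I turn to the calculation, one question at a time, and I fix the terms for energies: unless something else is named, barriers are counted from the reactant at its lowest located minimum and given in electronic energy, in the gas phase, at ωB97M-V/def2-TZVP//B3LYP-D3(BJ)/def2-SVP.

How high is the climb? The calculation gives a barrier that comes to 29.5 kcal/mol above the reactant at its lowest located minimum, in electronic energy at ωB97M-V/def2-TZVP//B3LYP-D3(BJ)/def2-SVP in the gas phase.

The blind forecast of 34.0 kcal/mol for the barrier in electronic energy above the reactant at its lowest located minimum at ωB97M-V/def2-TZVP//B3LYP-D3(BJ)/def2-SVP in the gas phase proved 4.5 kcal/mol too high.

Where does the path end? The full step carries a reaction energy that comes to 2.1 kcal/mol between the reactant and the product, each at its lowest located minimum, in electronic energy at ωB97M-V/def2-TZVP//B3LYP-D3(BJ)/def2-SVP in the gas phase.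

Next I look at the geometry, one bond at a time, and I take the carbon side now. The starting structure has H4-C4 at 1.10 Å at the reactant end of the path. The optimised saddle point has H4-C4 at 1.40 Å at the transition state.

The forecast of 1.40 Å for H4-C4 proved exactly right, which counts as a hit.

I cross over to the nitrogen side. The same saddle point has H4-N8 at 1.33 Å.

The forecast of 1.32 Å for H4-N8 proved 0.01 Å too short, which counts as a hit.

The path then runs on to H4-N8 at 1.02 Å at the product end of the path.

Lengths are done. For charges and bond orders I need one more convention: by bond order is meant the Wiberg bond order in the IAO basis, by charge the IAO charge, at B3LYP-D3(BJ)/def2-SVP.

I take the charges in pairs, each atom at two points of the path. For the migrating hydrogen I have H4 with a charge of 0.16 e at the reactant end of the path and H4 with a charge of 0.21 e at the transition state. For the carbon it leaves I have C4 with a charge of -0.40 e at the reactant end of the path and C4 with a charge of -0.46 e at the transition state. For the nitrogen that receives it I have N8 with a charge of -0.27 e at the reactant end of the path and N8 with a charge of -0.27 e at the transition state.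

Now the bond orders. Around the hydrogen, the saddle point shows H4-C4 with a bond order of 0.45 and H4-N8 with a bond order of 0.44.

Along the chain I read the two bonds drawn single in the reactant, C4-C5 with a bond order of 1.35 and C9-C1 with a bond order of 1.33. The two drawn double in the reactant come next, C5-C9 with a bond order of 1.49 and C1-N8 with a bond order of 1.55.

One question remains: where on the path does the saddle point stand? H4-C4 stands at 53% of its change in bond order, and H4-N8 stands at 49% of its change in bond order. On average the two forming and breaking bonds stand at 51% of their change in bond order. The path has a single stage.

The blind forecast that the transition state would be central holds: the saddle point is central.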